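Question: for the step `N#C[C:8]#[C:6][CH2:2][B:9]1OCCO1.CC[CH:1]=[O:4]>>CC[C@H:1]([C:8](C#N)=[C:6]=[CH2:2])[O:4][B:9]1OCCO1`, how high is the barrier, and how far does that number differ from one level of theory to another?

The ring of atoms in which the bonds change runs from C1 to O4, B9, C2, C6, C8 and back to C1: six atoms at the saddle point. The aldehyde brings its carbonyl group, with C1 double-bonded to O4 and an ethyl group on C1. The other reactant brings the boron: B9 stands in a five-membered ring with two oxygens and is also bonded to the methylene carbon C2. C2 is joined to C6, C6 is triple-bonded to C8, and C8 bears the cyano group. Reading across the arrow, C8-C1 forms and B9-O4 forms, while C2-B9 breaks. C6-C2 rises to a double bond, C8-C6 drops to a double bond and O4-C1 drops to a single bond.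

As drawn, from left to right, this step is a propargylboration of an aldehyde, in which the far end of the triple bond takes the carbonyl carbon over a ring of six.

The saddle point and the minima on both sides were optimised at B3LYP-D3(BJ)/def2-SVP in the gas phase, and every other level here is a single point on those structures. Three questions stand open. How high is the barrier at the level of the optimisation? What does each of the other three levels do to that number? And what is the reaction energy at each level?

For all that comes next, unless something else is named, barriers are counted from the separated molecules and given in electronic energy, in the gas phase, at B3LYP-D3(BJ)/def2-SVP.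

Begin with the level that keeps the functional of the optimisation and takes another basis set, B3LYP-D3(BJ)/6-31G(d). In electronic energy in the gas phase, the change from B3LYP-D3(BJ)/def2-SVP to B3LYP-D3(BJ)/6-31G(d)//B3LYP-D3(BJ)/def2-SVP moves the barrier, counted from the separated molecules, by 0.9 kcal/mol: the two values count as about the same. Functional and basis set both change in the next two levels. In electronic energy in the gas phase, the change from B3LYP-D3(BJ)/def2-SVP to M06-2X/def2-TZVP//B3LYP-D3(BJ)/def2-SVP raises the barrier, counted from the separated molecules, by 2.5 kcal/mol. In electronic energy in the gas phase, the change from B3LYP-D3(BJ)/def2-SVP to PBE0-D3(BJ)/def2-TZVP//B3LYP-D3(BJ)/def2-SVP moves the barrier, counted from the separated molecules, by 0.8 kcal/mol: the two values count as about the same.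

Now the barriers themselves, in the same order of levels. Keeping the structures of the saddle point and of the minima on both sides as B3LYP-D3(BJ)/def2-SVP gave them, the barrier in electronic energy above the separated molecules in the gas phase is 4.6 kcal/mol at B3LYP-D3(BJ)/def2-SVP, 3.7 kcal/mol at B3LYP-D3(BJ)/6-31G(d), 7.1 kcal/mol at M06-2X/def2-TZVP and 5.4 kcal/mol at PBE0-D3(BJ)/def2-TZVP.

The two sides of the drawn equation remain, taken at the same four levels. The calculation first gives a reaction energy of -40.2 kcal/mol in electronic energy between the separate, relaxed molecules of the two sides at B3LYP-D3(BJ)/def2-SVP in the gas phase. Next stands a reaction energy of -40.5 kcal/mol in electronic energy between the separate, relaxed molecules of the two sides at B3LYP-D3(BJ)/6-31G(d)//B3LYP-D3(BJ)/def2-SVP in the gas phase. Then comes a reaction energy of -40.9 kcal/mol in electronic energy between the separate, relaxed molecules of the two sides at M06-2X/def2-TZVP//B3LYP-D3(BJ)/def2-SVP in the gas phase. The last value is a reaction energy of -39.1 kcal/mol in electronic energy between the separate, relaxed molecules of the two sides at PBE0-D3(BJ)/def2-TZVP//B3LYP-D3(BJ)/def2-SVP in the gas phase.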